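The forecaster could see the two drawn structures, the list of bonds that change, and the method that was to be applied; it saw no geometry of the saddle point and no energy. The reactant `CC(C)C[C:7]([N:9](C)[CH2:1][CH:4]=[CH2:6])=[CH2:3]` carries an allyl group and a methyl group on N9, and N9 is attached to C7, which bears the terminal methylene C3 and an isobutyl group. The product `CC(C)C/[C:7](=[N:9]\C)[CH2:3][CH2:6][CH:4]=[CH2:1]` is the open-chain imine. Reading one structure against the other, C3-C6 forms and N9-C1 breaks. C7-N9 rises to a double bond, and so does C1-C4. C3-C7 drops to a single bond, as does C4-C6. The six reacting atoms close a ring at the transition state, and its shape is a chair.

From this alone, the forecaster reasoned toward a barrier. It reasoned that the lone pair on nitrogen would feed the enamine terminus and would weaken the bond that has to break. The step should therefore be easier than the all-carbon rearrangement, in the forecaster's view. The forecaster thought that the cost would lie in the loss of enamine conjugation and in the partial rupture of the single bond to nitrogen. On the position of the saddle point, the forecaster argued that the gain of a double bond to nitrogen and of a new carbon-carbon single bond should make the reaction release energy. It concluded that such a step should reach its transition state early. The breaking bond was expected to be stretched but still present, and the forming bond was expected to be still long.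

The geometry comes first. At the reactant end the optimised structure has an N9-C1 distance of 1.46 Å at the reactant end of the path, and at the saddle point this has become an N9-C1 distance of 1.94 Å at the transition state. On this bond, the forecast of 1.98 Å for N9-C1 is 0.04 Å longer than the calculated value and counts as a hit. The other changing contact is the new carbon-carbon bond, for which the saddle point shows a C3-C6 distance of 2.18 Å, to be set beside a C3-C6 distance of 1.54 Å at the product end of the path. The blind forecast of 2.25 Å for C3-C6 at the transition state is 0.07 Å longer than the calculated value and counts as a hit. The saddle point is characterised by a single imaginary frequency of 565i cm-1, and within that mode N9-C1 makes up 61% of the stretching of the two forming and breaking bonds in the imaginary mode, while C3-C6 makes up 39% of the stretching of the two forming and breaking bonds in the imaginary mode.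

Lengths say where the atoms are; how the bonding has shifted is a separate question and needs a convention: bond orders are Wiberg bond orders in the IAO basis and charges are IAO charges, at B3LYP-D3(BJ)/def2-SVP. In the six-membered ring the analysis finds N9-C1 with a bond order of 0.52 at the transition state and C3-C6 with a bond order of 0.39. Of the four bonds that only change their order, two appear as C7-N9 with a bond order of 1.37 and C1-C4 with a bond order of 1.37. The other two appear as C3-C7 with a bond order of 1.45 and C4-C6 with a bond order of 1.51. Expressed as progress, N9-C1 stands at 48% of its change in bond order, and C3-C6 stands at 40% of its change in bond order. For the pair, the two forming and breaking bonds have made 44% of their change in bond order on average, and along the path the bonds change in one stage. As to where the saddle point lies between the two minima, the blind forecast that the transition state would be early does not hold: the transition state is central.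

The energies remain, and they too need their convention: the level is ωB97M-V/def2-TZVP//B3LYP-D3(BJ)/def2-SVP in the gas phase and the energies are given in electronic energy, unless something else is named; a barrier is counted from the minimum at the reactant end of the path. Between reactant and product the calculation gives a reaction energy in electronic energy between the minima at the two ends of the path at ωB97M-V/def2-TZVP//B3LYP-D3(BJ)/def2-SVP in the gas phase that comes to -7.4 kcal/mol. The climb to the chair saddle point is a barrier in electronic energy above the minimum at the reactant end of the path at ωB97M-V/def2-TZVP//B3LYP-D3(BJ)/def2-SVP in the gas phase that comes to 40.4 kcal/mol. For this quantity, the blind forecast of 28.0 kcal/mol for the barrier in electronic energy above the minimum at the reactant end of the path at ωB97M-V/def2-TZVP//B3LYP-D3(BJ)/def2-SVP in the gas phase lies 12.4 kcal/mol under the calculated value.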